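The forecaster thought of a hydrogen hopping between two neighbouring carbons while a nitrogen closes a small ring. The reactant is `N/N=C(/O)C=O`, with labels `N/[N:5]=[C:3](/O)[CH:1]=O`, and the product is `NN1C(=O)C1O`, with labels `N[N:5]1[C:1](=O)[CH:3]1O`. In the reactant H1 sits on C1, the aldehyde carbon, and C1 is bonded to C3, which carries the hydroxyl group and a double bond to N5. In the product the former H1 sits on C3, and C1, C3 and N5 make a three-membered ring. So C1-H1 breaks, C3-H1 forms and C1-N5 forms. C3-N5 drops to a single bond.

The forecaster reasoned that a hydrogen shift between adjacent carbons would need a bridged arrangement with both partial bonds to hydrogen stretched. It expected the orbitals involved to be poorly lined up for such a shift, and it judged this to be one cost. The forecaster held that the three-membered ring with a carbonyl carbon in it would put the product high above the reactant. The transition state was expected to carry much of that cost already. The forecaster thought that the hydroxyl group, the carbonyl group and the amino group on N5 would help somewhat, but it judged that they would not make up for the rest. From the high-lying product the forecaster concluded that the transition state should look like the product, with C1-H1 clearly broken and C3-H1 partly made. It pictured the hydrogen somewhat closer to C1 than to C3, with both distances expected to be long. On the barrier the forecaster expected a high value.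

Now the saddle point itself, where the reacting atoms form a ring of four atoms. The calculation gives lengths of 1.38 Å for C3-H1 and 2.20 Å for C1-N5 and 1.56 Å for C1-H1 at the transition state. To say how much bonding these distances carry, a convention is needed: the bond orders are of Wiberg's kind, in the IAO basis and the charges are IAO charges, at B3LYP-D3(BJ)/def2-SVP on the data set's geometries. For the two bonds to the moving hydrogen the calculation gives a C1-H1 bond order of 0.29 at the transition state and a C3-H1 bond order of 0.44. For the ring closure it gives a C1-N5 bond order of 0.24, and the former double bond shows a C3-N5 bond order of 1.34. On how far each of the hydrogen's bonds has come: C1-H1 has made 68% of its change in bond order, and C3-H1 has made 48% of its change in bond order. For the bond to nitrogen, C1-N5 has made 17% of its change in bond order. Over the set, on average the three forming and breaking bonds stand at 44% of their change in bond order, and the calculation gives a synchronicity of 0.70 at the transition state. The charges at this point come out as 0.05 e on H1 at the transition state, 0.42 e on C1 and -0.36 e on N5.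

What does all this cost? For the energies, the level is B3LYP-D3/TZVP in the gas phase and the energies are given in electronic energy, unless something else is named; a barrier is counted from the reactant as the data set optimised it on its own. The energies are the RGD1 data set's own, at B3LYP-D3/TZVP; the set assigned the saddle point to this reaction with a trained classifier and reports no path followed from it at a DFT level; bond orders and charges are ours, at B3LYP-D3(BJ)/def2-SVP on the data set's geometries. The calculation gives a 91.9 kcal/mol barrier in electronic energy at B3LYP-D3/TZVP in the gas phase (above the reactant as the data set optimised it on its own). For the balance between the two sides it gives a reaction energy of 38.8 kcal/mol in electronic energy at B3LYP-D3/TZVP in the gas phase (between the molecules of the two sides, each as the data set optimised it on its own). For the back reaction, which opens the ring again, it gives a reverse barrier of 53.2 kcal/mol in electronic energy at B3LYP-D3/TZVP in the gas phase (above the product as the data set optimised it on its own).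

That leaves the four guesses, taken one at a time. On the height of the climb: the blind forecast of 56.0 kcal/mol for the barrier in electronic energy at B3LYP-D3/TZVP in the gas phase (above the reactant as the data set optimised it on its own) came out 35.9 kcal/mol too low. On where the saddle point stands between the two sides: the blind forecast that the transition state would be late does not hold: this is a central transition state. On the bond that the hydrogen makes: the blind forecast of 1.40 Å for C3-H1 at the transition state came out 0.02 Å too long, which counts as a hit. On the bond that the hydrogen gives up: the forecast of 1.30 Å for C1-H1 came out 0.26 Å too short.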